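The question is how high the barrier of the step `Fc1cccc(-c2cc[n:4]cc2)c1.[CH2:7]1[O:5][O:6]1>>Fc1cccc(-c2cc[n+:4]([O-:5])cc2)c1.[CH2:7]=[O:6]` lies and what its transition state looks like. The forecaster could see the structures, the bonds that change, the level and the medium, and it could see no number of the calculation. As drawn, from left to right, this step is an oxidation of a pyridine at nitrogen to its N-oxide by a dioxirane. Partner A is `Fc1cccc(-c2cc[n:4]cc2)c1`, which bears N4, and partner B is `[CH2:7]1[O:5][O:6]1`, which bears O5, O6 and C7. Partner A is a pyridine ring whose nitrogen N4 carries no substituent, with a fluorophenyl group on the ring carbon para to N4. Partner B is drawn as a three-membered ring of one carbon and two oxygens. O5 and O6 are bonded to each other, and each is bonded to C7. The products are `[O-:5][n+:4]1ccc(-c2cccc(F)c2)cc1` and `[CH2:7]=[O:6]`. In the first of these, N4 bears O5, with a formal positive charge on nitrogen and a formal negative charge on oxygen. The drawing demands that N4-O5 forms, that O5-O6 breaks and that O5-C7 breaks, while O6-C7 rises to a double bond.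

The forecaster pictured the lone pair on N4 attacking O5 along the axis of the weak oxygen-oxygen bond. It reasoned that the step should be strongly exothermic because a three-membered peroxide ring would be destroyed and a carbonyl double bond would form. The forecaster concluded that the transition state should therefore sit early on the path. The forecaster judged that the pyridine nitrogen would be a good and directional nucleophile and that the attacked oxygen would be very accessible. It expected these two features to keep the barrier above the complex of the two partners down. It thought that the meta fluorine on the outer ring would raise that barrier slightly, and that the remoteness of the fluorine would keep the effect small. For the geometry the forecaster inferred that N4-O5 should still be long at an early transition state. It expected O5-O6 to have stretched from its ring value without being severed yet.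

The calculation can now speak, and the geometry comes first. The optimised structure has N4-O5 at 1.77 Å at the transition state, set against N4-O5 at 1.27 Å at the product end of the path. The blind forecast of 2.05 Å for N4-O5 at the transition state is 0.28 Å longer than the calculated value. For the peroxide bond, the path runs through O5-O6 at 1.49 Å at the reactant end of the path and O5-O6 at 1.95 Å at the transition state. The forecast of 1.85 Å for O5-O6 is 0.10 Å shorter than the calculated value and counts as a hit. The other breaking bond shows O5-C7 at 1.38 Å at the reactant end of the path and O5-C7 at 1.45 Å at the transition state.

The next matter is how far each bond has come. The charges are IAO charges and the bond orders are of Wiberg's kind, in the IAO basis, at B3LYP-D3(BJ)/def2-SVP. The bonds at O5 carry an N4-O5 bond order of 0.51 at the transition state, an O5-O6 bond order of 0.44 and an O5-C7 bond order of 0.83. Alongside these stands an O6-C7 bond order of 1.19. Measured as progress, N4-O5 has covered 40% of the way to its product bond order, while O5-O6 has covered 56% of the way to its product bond order and O5-C7 has covered 13% of the way to its product bond order. At the transition state, N4-O5 is less advanced than O5-O6, and at the transition state, N4-O5 is further along than O5-C7. Along the path O5-C7 lags behind O5-O6. The three forming and breaking bonds have made 36% of their change in bond order on average at the transition state, with a synchronicity of 0.68 at the transition state. The path has a single stage. The blind forecast that the transition state would be early holds: this is an early transition state. Between the partners, partner A has given up 0.48 e of charge at the transition state and partner B has taken up 0.48 e of charge at the transition state.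

The energies close the answer. Unless something else is named, an energy here is an electronic energy at ωB97M-V/def2-TZVP on geometries from B3LYP-D3(BJ)/def2-SVP in the gas phase and a barrier is counted from the complex of the two partners. Across the whole step, the calculation yields a reaction energy of -28.6 kcal/mol between the minima at the two ends of the path, in electronic energy at ωB97M-V/def2-TZVP//B3LYP-D3(BJ)/def2-SVP in the gas phase. The cost of reaching the transition state can be split by partner. The electronic distortion energy of partner B at B3LYP-D3(BJ)/def2-SVP in the gas phase, 33.0 kcal/mol, is larger than that of partner A, 1.5 kcal/mol. The 1.5 kcal/mol of electronic energy to distort partner A, the 33.0 kcal/mol of electronic energy to distort partner B and the electronic interaction energy of -24.4 kcal/mol between them add up to the barrier of 10.1 kcal/mol in electronic energy above the separated molecules at B3LYP-D3(BJ)/def2-SVP in the gas phase. For the barrier that the question asks about, the calculation arrives at a 25.3 kcal/mol barrier above the complex of the two partners, in electronic energy at ωB97M-V/def2-TZVP//B3LYP-D3(BJ)/def2-SVP in the gas phase. The blind forecast of 9.5 kcal/mol for the barrier in electronic energy above the complex of the two partners at ωB97M-V/def2-TZVP//B3LYP-D3(BJ)/def2-SVP in the gas phase lies 15.8 kcal/mol under the calculated value.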